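Notes to self, reading the drawing: `[CH:3](COc1c(cc(Cl)c[c:5]1)-c1nnc([nH]1)-c1ccccc1)=[CH2:4]>>c1[c:5]2[CH2:4][CH:3]COc2c(cc1Cl)-c1[nH]c(nn1)-c1ccccc1`. C5 is the aryl carbon drawn as the radical centre. One ring neighbour of C5 carries the ether oxygen, and the other carries only hydrogen. On that oxygen sits the allyl chain: a methylene group, then C3 with one hydrogen, double-bonded to the terminal methylene carbon C4. The chlorine and the triazole ring, which carries a phenyl group, stand on the aryl ring too, and neither sits on a neighbour of C5.

What happens here is an attack of an aryl radical on an allyl group that closes a six-membered ring.

As drawn, one bond forms, C4-C5, and nothing breaks. C4-C3 turns into a single bond, and the product is drawn with the radical centre on C3.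

Open questions: how close are C4 and C5 at the saddle? How far has C4-C3 stretched there? How high is the barrier, and where does the step finish?

The optimised geometry shows C4-C5 of length 2.32 Å in the transition structure and a C4-C3 distance of 1.34 Å at the saddle point. Set beside these is a C4-C3 distance of 1.32 Å at the path's start. The new bond and its neighbour appear as a C4-C5 distance of 1.51 Å at the end of the path and a C4-C3 distance of 1.48 Å at the product end.

Now the energies: the scale is gas-phase electronic energy, from the starting minimum. The source of the structures and energies is OrbMol v2, which is a neural network potential.

In the calculation this step has a barrier of 7.7 kcal/mol. For where it finishes, the computed value is a -38.6 kcal/mol reaction energy, from the first minimum to the last. The path was traced from one initial conformer. The potential approximates ωB97M-V/def2-TZVPD.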